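Which groups sit on the reacting atoms of `CC(C)C[C@H:3]1[CH:7]=[CH:4][CH2:8][S:6]1(=O)=O>>CC(C)C/[CH:3]=[CH:7]/[CH:4]=[CH2:8].O=[S:6]=O`? S6 is a sulfonyl sulfur: it carries two oxygens, each drawn with a double bond, and it is bonded to C3 and C8. C3 carries the isobutyl group and one hydrogen, and it is a stereocentre as drawn. C8 is a methylene carbon. Next to them stand C7 and C4, each with one hydrogen, joined by the double bond of the reactant.

As drawn, from left to right, this step is a cheletropic loss of sulfur dioxide from a 3-sulfolene to a diene.

What stands on each side? The reactant is a single molecule, a five-membered ring of four carbons and one sulfur. The product side holds two separate molecules. One is the open-chain diene `[CH2:8]=[CH:4]/[CH:7]=[CH:3]/CC(C)C`, whose four-carbon unit runs C3, C7, C4, C8 and ends in a terminal methylene at C8. The other is sulfur dioxide, `O=[S:6]=O`, built around S6.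

Which bonds are gone, and which are new? C3-S6 breaks and C8-S6 breaks, and S6 ends with no bond to carbon. C3-C7 rises to a double bond, drawn trans in the diene, and the stereocentre at C3 is gone. C4-C8 rises to a double bond. C7-C4 drops to a single bond.

All energies are electronic energies in the gas phase; both levels are run on one set of geometries, from B3LYP-D3(BJ)/def2-SVP; reaction energies are differences between the separate, relaxed molecules of the two sides.

This step's reaction energy is 16.7 kcal/mol at M06-2X/def2-TZVP and 17.1 kcal/mol at ωB97M-V/def2-TZVP, a shift of +0.4 kcal/mol.

Among the 493 steps counted for this class, the median shift is +0.8 kcal/mol and eight of ten fall between +0.4 kcal/mol and +1.5 kcal/mol; this step is among those counted and lies at the lower end of that span.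

Given a further step of the class, add 0.8 kcal/mol to its reaction energy at M06-2X/def2-TZVP to estimate the one at ωB97M-V/def2-TZVP; 0.7 kcal/mol is the margin, as far as that span reaches from the median; what the margin covers is the shift's spread among the counted steps, not the error of either level.

This step by the rule: 16.7 kcal/mol plus 0.8 kcal/mol comes to 17.5 kcal/mol, where ωB97M-V/def2-TZVP gives 17.1 kcal/mol, 0.4 kcal/mol away, inside the margin.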